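As drawn, `COc1cccc[c:2]1[O:4]/[C:8](C)=[N:7]/C>>COc1cccc[c:2]1[N:7](C)[C:8](C)=[O:4]` places a methoxy group on the ring carbon next to C2, the aryl carbon that carries O4. On the left, O4 is joined to C8, which carries a methyl group and is drawn with a double bond to N7; N7 carries a methyl group of its own. On the right, N7 stands on C2 and keeps its methyl group, while C8 keeps its methyl group and carries O4 as a double bond. Reading across the arrow, C2-N7 forms and C2-O4 breaks. O4-C8 rises to a double bond, and C8-N7 drops to a single bond.

The step drawn here, read from left to right, is a Chapman rearrangement.

From these structures one would expect N7 to swing onto C2 and the aryl group to pass from O4 to N7. The forecaster pictured C2, O4, C8 and N7 closing into a small ring at the transition state. The forecaster reasoned that the attack would disturb the pi system of the aryl ring. The forecaster judged that both features would make the barrier high. The forecaster expected C2-N7 to develop first, with C2-O4 lengthening then as the aryl ring recovered. It expected a single stage through one transition state, since no strong electron-withdrawing group on the ring would stabilise a discrete addition intermediate. The forecaster reasoned that the ring of reacting atoms would force both changes to have come some way at the saddle. It expected that transition state to lie roughly midway between reactant and product.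

What follows is electronic energy at B3LYP-D3(BJ)/def2-SVP in the gas phase wherever nothing else is named, with each barrier counted from the minimum at the reactant end of the path. Throughout, by bond order is meant the Wiberg bond order in the IAO basis.

Where does the transition state lie on the path? The transition state lies at 48% of the stretch of the path in which the bonds change. The two bonds at C2 are the ones to read here: 50% into the stretch of the path in which the bonds change, the electronic energy at B3LYP-D3(BJ)/def2-SVP in the gas phase stands at 41.5 kcal/mol above the minimum at the reactant end of the path; C2-N7 is 1.81 Å long (bond order 0.53), C2-O4 is 1.71 Å long (0.56).

The climb to the transition state comes out as a barrier of 42.3 kcal/mol in electronic energy above the minimum at the reactant end of the path at ωB97M-V/def2-TZVP//B3LYP-D3(BJ)/def2-SVP in the gas phase. On the path itself the calculation gives a barrier of 41.6 kcal/mol in electronic energy above the minimum at the reactant end of the path at B3LYP-D3(BJ)/def2-SVP in the gas phase. The blind forecast of 40.0 kcal/mol for the barrier in electronic energy above the minimum at the reactant end of the path at B3LYP-D3(BJ)/def2-SVP in the gas phase lies 1.6 kcal/mol under the calculated value and counts as a hit.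

On the placing of the saddle, the blind forecast that the transition state would be central holds: judged by how far the bond changes have come at the transition state, 46% on average (under 40% early, over 60% late), the transition state is central; the per cent of the stretch says where it lies on the way, which is another measure. As for the sequence at C2, the blind forecast that C2-N7 would change before C2-O4 along the path stays open: the calculation does not settle it. The forecast that the path would run in one stage holds: along the path the bonds change in one stage.

Beyond the saddle, the bonds to read are again those at C2: 96% into the stretch of the path in which the bonds change, the electronic energy at B3LYP-D3(BJ)/def2-SVP in the gas phase stands at 7.9 kcal/mol above the minimum at the reactant end of the path; C2-N7 is 1.51 Å long (bond order 0.93), C2-O4 is 2.15 Å long (0.07). The point at 96% of that stretch is not the path's end: its energy stands 27.0 kcal/mol above the minimum at the product end of the path. The calculation closes with a reaction energy of -19.1 kcal/mol in electronic energy between the minima at the two ends of the path at B3LYP-D3(BJ)/def2-SVP in the gas phase.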